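`FC(F)[C:5]#[N+:8][S-:6].CCO[CH:1]=[C:9](C)C`

A difluoromethyl group on C5, an ethoxy group on C1 and two methyl groups on C9: those are the groups at the reacting atoms in `FC(F)[C:5]#[N+:8][S-:6].CCO[CH:1]=[C:9](C)C>>CCO[C@@H:1]1[C:5](C(F)F)=[N:8][S:6][C:9]1(C)C`. The step drawn here, read from left to right, is a 1,3-dipolar cycloaddition of a nitrile sulfide to an alkene. In `FC(F)[C:5]#[N+:8][S-:6]`, the chain of reacting atoms runs C5, N8, S6, with a triple bond between C5 and N8, a formal positive charge on N8 and a formal negative charge on S6. In `CCO[CH:1]=[C:9](C)C`, the double bond lies between C1 and C9; C1 also carries one hydrogen, and C9 carries none. Two bonds form, each joining one end of the chain to one alkene carbon: C5-C1 forms between the carbon bearing the difluoromethyl group and the carbon bearing the ethoxy group, and S6-C9 forms between the sulfur and the carbon bearing the two methyl groups. C1-C9 drops to a single bond. C5-N8 is a double bond in `CCO[C@@H:1]1[C:5](C(F)F)=[N:8][S:6][C:9]1(C)C`, where N8 and S6 carry no formal charge. The product has a five-membered ring containing one nitrogen and one sulfur, and C1 is drawn there with a defined configuration. The barriers told here are electronic energies, all at B3LYP-D3(BJ)/def2-SVP; no structure was relaxed in a solvent model: each such model acts on the gas-phase geometries as they are; barriers are heights above the separated molecules. For this step a barrier of 2.9 kcal/mol in the gas phase stands beside one of 4.5 kcal/mol in a conductor-like polarizable continuum model of acetonitrile, and the shift is +1.6 kcal/mol. Taking the 570 counted steps of the class together, the median shift of the barrier is +2.6 kcal/mol; eight of ten lie between +1.7 kcal/mol and +4.4 kcal/mol; this step belongs to those counted and lies below that span. Where a further step of this class comes in, the barrier in the conductor-like model of acetonitrile is estimated as the one in the gas phase plus 2.6 kcal/mol; the margin that goes with the estimate is 1.8 kcal/mol, the span's greatest distance from the median; the margin is on the shift alone, not on how true the continuum model is; more than half of the median shift is margin here (1.8 kcal/mol of 2.6 kcal/mol): the direction carries to a further step, the size much less so. This step's barrier by the rule is 2.9 kcal/mol plus 2.6 kcal/mol, which is 5.5 kcal/mol, and the calculation in the conductor-like model of acetonitrile has 4.5 kcal/mol; the two lie 1.0 kcal/mol apart, inside the margin; the barrier in the gas phase, left as it is, lies 1.6 kcal/mol from the value computed in the conductor-like model of acetonitrile; the margin goes by the span's longer side, so a step past the end that lies nearer the median may still be inside it.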